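The question is how high the barrier of the step `O=S(=O)(c1ccccc1)[C:1]([CH:3]=[CH2:4])=[CH2:5].N#C[C:8]#[C:2]C#N>>N#C[C:8]1=[C:2](C#N)[CH2:5][C:1](S(=O)(=O)c2ccccc2)=[CH:3][CH2:4]1` lies, and on what that number depends.

In the first reactant, C1 carries the sulfonyl group with its phenyl ring and is bonded to C3 and C5, and C4 and C5 are methylene ends. In the second reactant, C8 and C2 share the triple bond, and each of them carries a cyano group. C4-C8 and C5-C2 are the two bonds that form, closing a ring of six atoms. C1-C5 and C4-C3 drop to single bonds, C3-C1 rises to a double bond, and C8-C2 goes from triple to double.

The step drawn here, read from left to right, is a Diels-Alder reaction with an alkyne as the dienophile.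

The forecaster expected the sulfonyl group to lower the electron density of the diene. It reasoned that the two cyano groups would activate the alkyne so strongly that the frontier orbital gap would stay small. It expected an alkyne to be somewhat less reactive than an alkene, yet it thought this alkyne to be among the most reactive. The forecaster judged that these effects would set the height of the barrier. For the reaction energy, the forecaster reasoned that two pi bonds would be traded for two sigma bonds. It expected additions of a diene to an alkyne to run further downhill than alkene cases. It thought the new double bond should gain from conjugation with the two cyano groups.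

The height of the saddle point comes next, and it needs a convention. Here the level is ωB97M-V/def2-TZVP//B3LYP-D3(BJ)/def2-SVP in the gas phase, energies are told in electronic energy and a barrier is measured from the separated molecules, save where something else is named. The climb to the saddle point comes out as a barrier of 13.4 kcal/mol at ωB97M-V/def2-TZVP//B3LYP-D3(BJ)/def2-SVP in the gas phase, in electronic energy, above the separated molecules. The blind forecast of 15.0 kcal/mol for the barrier in electronic energy above the separated molecules at ωB97M-V/def2-TZVP//B3LYP-D3(BJ)/def2-SVP in the gas phase came out 1.6 kcal/mol too high, which counts as a hit.

The same saddle point can be quoted at other levels of theory. Level after level on the same structures (the saddle point and the minima on both sides, from B3LYP-D3(BJ)/def2-SVP), the barrier in electronic energy above the separated molecules in the gas phase reads 9.0 kcal/mol at B3LYP-D3(BJ)/def2-SVP, 11.6 kcal/mol at M06-2X/6-31G(d), 13.1 kcal/mol at ωB97X-D/6-311+G(d,p), 13.0 kcal/mol at ωB97X-D/def2-SVP and 13.4 kcal/mol at ωB97M-V/def2-TZVP. Each comparison can also be written as a shift from the level that supplied the geometries. Set against B3LYP-D3(BJ)/def2-SVP, M06-2X/6-31G(d)//B3LYP-D3(BJ)/def2-SVP raises the barrier, counted from the separated molecules, by 2.6 kcal/mol; both barriers are in electronic energy in the gas phase. Next, set against B3LYP-D3(BJ)/def2-SVP, ωB97X-D/6-311+G(d,p)//B3LYP-D3(BJ)/def2-SVP raises the barrier, counted from the separated molecules, by 4.1 kcal/mol; both barriers are in electronic energy in the gas phase. Likewise, set against B3LYP-D3(BJ)/def2-SVP, ωB97X-D/def2-SVP//B3LYP-D3(BJ)/def2-SVP raises the barrier, counted from the separated molecules, by 4.0 kcal/mol; both barriers are in electronic energy in the gas phase.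

The medium is the last thing to vary. Going from the gas phase to a conductor-like polarizable continuum model of acetonitrile at B3LYP-D3(BJ)/def2-SVP, in electronic energy, lowers the barrier, counted from the separated molecules, by 1.9 kcal/mol. Then, going from the gas phase to the SMD (solvation model based on density) continuum model of acetonitrile at B3LYP-D3(BJ)/def2-SVP, in electronic energy, lowers the barrier, counted from the separated molecules, by 2.8 kcal/mol. Turning to the other solvent, going from the gas phase to a conductor-like polarizable continuum model of toluene at B3LYP-D3(BJ)/def2-SVP, in electronic energy, lowers the barrier, counted from the separated molecules, by 1.1 kcal/mol. Last of all, going from the gas phase to the SMD (solvation model based on density) continuum model of toluene at B3LYP-D3(BJ)/def2-SVP, in electronic energy, moves the barrier, counted from the separated molecules, by 0.5 kcal/mol: the two values count as about the same.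

What remains is where the step leads. The step has a -66.9 kcal/mol reaction energy at ωB97M-V/def2-TZVP//B3LYP-D3(BJ)/def2-SVP in the gas phase, in electronic energy, between the minima at the two ends of the path. It also has a -61.4 kcal/mol reaction energy at B3LYP-D3(BJ)/def2-SVP in the gas phase, in electronic energy, between the minima at the two ends of the path. The calculation adds a -74.0 kcal/mol reaction energy at ωB97M-V/def2-TZVP//B3LYP-D3(BJ)/def2-SVP in the gas phase, in electronic energy, between the separate, relaxed molecules of the two sides. The blind forecast of -50.0 kcal/mol for the reaction energy in electronic energy between the separate, relaxed molecules of the two sides at ωB97M-V/def2-TZVP//B3LYP-D3(BJ)/def2-SVP in the gas phase came out 24.0 kcal/mol too high.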